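Exam question: for the step `Br/[CH:8]=[CH:5]/[CH:3]=[CH2:7].N#Cc1cccc([CH:6]=[O:2])c1>>N#Cc1cccc([C@@H:6]2[CH2:7][CH:3]=[CH:5][C@@H:8](Br)[O:2]2)c1`, how far does the barrier differ from one level of theory to another on the same optimised structures?

Answer: C7-C6 forms and C8-O2 forms, and these are the two new bonds of the step. No bond breaks outright. C6-O2 drops to a single bond, C7-C3 drops to a single bond and C5-C8 drops to a single bond, while C3-C5 rises to a double bond. The product is a six-membered ring of O2, C6, C7, C3, C5 and C8, with the bromine on C8 and the cyano-substituted aryl ring on C6. The step drawn here, read from left to right, is a hetero-Diels-Alder reaction of a diene with a heterodienophile.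

The saddle point and the minima on both sides were optimised at B3LYP-D3(BJ)/def2-SVP in the gas phase. At that saddle point the reacting atoms form a ring of six atoms, and the shape is exo. Every other level named below is a single-point energy on these same optimised structures. Two things stay open. What does each of the other levels do to the barrier, relative to the level of the optimisation? And what is the barrier itself at each level?

Energies are given in electronic energy at B3LYP-D3(BJ)/def2-SVP in the gas phase and a barrier is counted from the separated molecules, unless something else is named. Start with the change of basis set alone: with B3LYP-D3(BJ)/def2-SVP as the reference, B3LYP-D3(BJ)/6-31G(d)//B3LYP-D3(BJ)/def2-SVP moves the barrier, counted from the separated molecules, by no more than 0.8 kcal/mol, in electronic energy in the gas phase: the two values count as about the same. Then come the two levels with both functional and basis set changed. With B3LYP-D3(BJ)/def2-SVP as the reference, M06-2X/def2-TZVP//B3LYP-D3(BJ)/def2-SVP gives a barrier, counted from the separated molecules, that is 4.6 kcal/mol higher, in electronic energy in the gas phase. With B3LYP-D3(BJ)/def2-SVP as the reference, ωB97M-V/def2-TZVP//B3LYP-D3(BJ)/def2-SVP gives a barrier, counted from the separated molecules, that is 4.5 kcal/mol higher, in electronic energy in the gas phase.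

As for the height of the saddle point itself, on the geometries optimised at B3LYP-D3(BJ)/def2-SVP, the saddle point's and those of the minima on both sides, the barrier in electronic energy above the separated molecules in the gas phase comes to 21.1 kcal/mol at B3LYP-D3(BJ)/def2-SVP, 20.3 kcal/mol at B3LYP-D3(BJ)/6-31G(d), 25.7 kcal/mol at M06-2X/def2-TZVP and 25.6 kcal/mol at ωB97M-V/def2-TZVP.

And the reaction energy, at the same four levels? The whole step comes out with a -30.0 kcal/mol reaction energy between the separate, relaxed molecules of the two sides, in electronic energy at B3LYP-D3(BJ)/def2-SVP in the gas phase. Beside it stands a -30.6 kcal/mol reaction energy between the separate, relaxed molecules of the two sides, in electronic energy at B3LYP-D3(BJ)/6-31G(d)//B3LYP-D3(BJ)/def2-SVP in the gas phase. The two remaining levels give a -30.5 kcal/mol reaction energy between the separate, relaxed molecules of the two sides, in electronic energy at M06-2X/def2-TZVP//B3LYP-D3(BJ)/def2-SVP in the gas phase and a -30.7 kcal/mol reaction energy between the separate, relaxed molecules of the two sides, in electronic energy at ωB97M-V/def2-TZVP//B3LYP-D3(BJ)/def2-SVP in the gas phase.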